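In `N#C[C:1](=[S:9])[O:3][c:5]1ccccc1>>N#C[C:1]([S:9][c:5]1ccccc1)=[O:3]`, the bond C5-S9 has to be made and the bond C5-O3 has to be broken. The step drawn here, read from left to right, is a 1,3 shift of an aryl group from oxygen to sulfur in O-aryl thiono compounds. The ring carbon C5 carries O3 on the left side of the arrow and S9 on the right side. The six-membered ring stays intact in the drawing, and the cyano group stays on its carbon. Around C1 the drawing changes as well: O3-C1 rises to a double bond, and C1-S9 drops to a single bond. How high is the saddle point between the two structures? How does that height change with the kind of energy quoted? From which point is it counted? And where does the step end, relative to its start?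

For the numbers of this step, the level is ωB97M-V/def2-TZVP//B3LYP-D3(BJ)/def2-SVP in the gas phase, the energies are given in electronic energy and a barrier is counted from the reactant at its lowest located minimum, unless something else is named. The calculation finds a 45.5 kcal/mol barrier in electronic energy above the reactant at its lowest located minimum at ωB97M-V/def2-TZVP//B3LYP-D3(BJ)/def2-SVP in the gas phase. This bare electronic energy is the starting kind, and the other kinds belong to the very same saddle point. Zero-point energy is the vibrational energy that a molecule retains even in its lowest quantum state. With that term, the step has a 43.8 kcal/mol barrier in electronic energy with zero-point energy above the reactant at its lowest located minimum at ωB97M-V/def2-TZVP//B3LYP-D3(BJ)/def2-SVP in the gas phase. The barrier, counted from the reactant at its lowest located minimum, falls by 1.7 kcal/mol when electronic energy with zero-point energy takes the place of electronic energy at B3LYP-D3(BJ)/def2-SVP in the gas phase.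

Enthalpy is the next kind. It gives a 43.7 kcal/mol barrier in enthalpy above the reactant at its lowest located minimum at ωB97M-V/def2-TZVP//B3LYP-D3(BJ)/def2-SVP in the gas phase. The barrier, counted from the reactant at its lowest located minimum, falls by 1.8 kcal/mol when enthalpy takes the place of electronic energy at B3LYP-D3(BJ)/def2-SVP in the gas phase. Free energy comes next, and the harmonic treatment brings a 44.7 kcal/mol barrier in free energy (harmonic, 1 atm) above the reactant at its lowest located minimum at ωB97M-V/def2-TZVP//B3LYP-D3(BJ)/def2-SVP in the gas phase. The barrier, counted from the reactant at its lowest located minimum, moves by 0.8 kcal/mol when free energy (harmonic, 1 atm) takes the place of electronic energy at B3LYP-D3(BJ)/def2-SVP in the gas phase: the two values count as about the same. What does the treatment of the low modes do to this value? The treatment after Grimme brings a 44.0 kcal/mol barrier in free energy (low modes after Grimme, 1 atm) above the reactant at its lowest located minimum at ωB97M-V/def2-TZVP//B3LYP-D3(BJ)/def2-SVP in the gas phase. The barrier, counted from the reactant at its lowest located minimum, falls by 1.5 kcal/mol when free energy (low modes after Grimme, 1 atm) takes the place of electronic energy at B3LYP-D3(BJ)/def2-SVP in the gas phase. The standard state is the last variable of this series. With the harmonic treatment, its change brings a 44.7 kcal/mol barrier in free energy (harmonic, 1 M) above the reactant at its lowest located minimum at ωB97M-V/def2-TZVP//B3LYP-D3(BJ)/def2-SVP in the gas phase. With the low modes after Grimme, the corresponding entry is a 44.0 kcal/mol barrier in free energy (low modes after Grimme, 1 M) above the reactant at its lowest located minimum at ωB97M-V/def2-TZVP//B3LYP-D3(BJ)/def2-SVP in the gas phase.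

The values so far share one zero, the one named with them. The drawn step begins from one molecule, so the count needs no pair of partners. The minimum at the reactant end of the path is a starting point of its own. The step then has a 45.5 kcal/mol barrier in electronic energy above the minimum at the reactant end of the path at ωB97M-V/def2-TZVP//B3LYP-D3(BJ)/def2-SVP in the gas phase.

Where does the step lead? The drawn product has the ring on sulfur, and oxygen stands alone on the carbon that bears the cyano group. The step has a reaction energy of -8.6 kcal/mol in electronic energy between the minima at the two ends of the path at B3LYP-D3(BJ)/def2-SVP in the gas phase. The step shows a reaction energy of -10.9 kcal/mol in electronic energy between the minima at the two ends of the path at ωB97M-V/def2-TZVP//B3LYP-D3(BJ)/def2-SVP in the gas phase.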